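Notes to self on this step: `CO[c:1]1o[cH:6][cH:2][cH:4]1.C/[N:9]=[CH:3]/c1cccnc1>>CO[C@@:1]12O[C@@H:6]([CH:2]=[CH:4]1)[N:9](C)[C@H:3]2c1cccnc1`. The forecaster thought the oxygen ring would make a reluctant diene, and it reasoned that a neutral carbon-nitrogen double bond carrying only a pyridine ring would make a weak dienophile. As drawn, from left to right, this step is a hetero-Diels-Alder reaction of a diene with a heterodienophile. Partner A is `CO[c:1]1[cH:4][cH:2][cH:6]o1`, which bears C1, C2, C4 and C6, and partner B is `C/[N:9]=[CH:3]/c1cccnc1`, which bears C3 and N9.

Reading the drawing first. The ring of partner A has five atoms: the ring oxygen, then C1, C4, C2 and C6. C1 carries the methoxy group, and C6 is the other carbon bonded to the ring oxygen. In partner B, C3 carries the pyridine ring and N9 carries a methyl group. Two bonds form, C1-C3 and C6-N9. C1-C4 and C2-C6 drop to single bonds, C4-C2 rises to a double bond, and C3-N9 drops to a single bond. The product has a new six-membered ring running through C1, C4, C2, C6, N9 and C3, and the ring oxygen now bridges C1 and C6.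

Now the forecast, in its order. The forecaster expected those two handicaps to push the barrier up, and it reasoned that the methoxy group would partly compensate by raising the donor ability of the diene. For the geometry, the forecaster reasoned that the methoxy group would push density toward C6 and make it the more nucleophilic carbon. It reasoned that C3 should be the more electrophilic end of the dienophile. The forecaster noted that these two centres would not be joined by either new bond, so it expected no single strongly polarized bond to dominate. The nitrogen lone pair and C6 should still approach fairly closely. The forecaster expected the contact at C1-C3 to trail slightly. It reasoned that the oxygen on C1 and the pyridine ring shielding C3 would hold that contact back. The forecaster concluded that C6-N9 would end up somewhat shorter than C1-C3. Both new bonds should still be long at the saddle point and the ring only partly pyramidalized, so the forecaster judged the transition state to be central.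

On to the computed saddle point. The optimised structure has a C1-C3 distance of 2.25 Å at the transition state, and the forecast of 2.30 Å for C1-C3 came out 0.05 Å too long, which counts as a hit. The second new bond comes in with a C6-N9 distance of 1.85 Å. The forecast of 2.15 Å for C6-N9 came out 0.30 Å too long. For comparison, the path ends with a C1-C3 distance of 1.59 Å at the product end of the path and a C6-N9 distance of 1.48 Å.

Bond orders are Wiberg bond orders in the IAO basis and charges are IAO charges, at B3LYP-D3(BJ)/def2-SVP. With that fixed, I can ask how far each bond has come. The saddle point shows C1-C3 with a bond order of 0.34 at the transition state and C6-N9 with a bond order of 0.55. Of the bonds in the ring of partner A, it has C1-C4 with a bond order of 1.21, C2-C6 with a bond order of 1.21 and C4-C2 with a bond order of 1.61. Partner B contributes C3-N9 with a bond order of 1.33. In terms of progress, C1-C3 has made 39% of its change in bond order, and C6-N9 has made 57% of its change in bond order. At the transition state, C6-N9 is further along than C1-C3. On average the two forming bonds stand at 48% of their change in bond order at the transition state. The blind forecast that the transition state would be central holds: this is a central transition state. Along the path the bonds change in one stage.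

Next, the energetic side of things. The setting, unless another is named: electronic energy, PBE0-D3(BJ)/def2-TZVP//B3LYP-D3(BJ)/def2-SVP, the gas phase, with a barrier measured from the separated molecules. Orbitals come before the barrier: the calculation pairs the HOMO of partner A at -5.5 eV at B3LYP-D3(BJ)/def2-SVP with the LUMO of partner B at -1.6 eV at B3LYP-D3(BJ)/def2-SVP. The gap from the HOMO of partner B to the LUMO of partner A at B3LYP-D3(BJ)/def2-SVP, 7.7 eV, is larger than the gap from the HOMO of partner A to the LUMO of partner B at B3LYP-D3(BJ)/def2-SVP, 3.9 eV. On charge flow, partner A has given up 0.22 e of charge at the transition state, and partner B has taken up 0.22 e of charge at the transition state. Getting both molecules into their saddle-point shapes has a price: the electronic distortion energy of partner B at B3LYP-D3(BJ)/def2-SVP in the gas phase, 15.5 kcal/mol, is smaller than that of partner A, 27.7 kcal/mol. On the other side of the ledger stands an electronic interaction energy of -18.0 kcal/mol between the two distorted partners at the transition state at B3LYP-D3(BJ)/def2-SVP in the gas phase. The step as a whole carries a -4.4 kcal/mol reaction energy in electronic energy between the separate, relaxed molecules of the two sides at PBE0-D3(BJ)/def2-TZVP//B3LYP-D3(BJ)/def2-SVP in the gas phase. The climb itself first appears as a 25.1 kcal/mol barrier in electronic energy above the separated molecules at B3LYP-D3(BJ)/def2-SVP in the gas phase. The figure to keep is a 25.7 kcal/mol barrier in electronic energy above the separated molecules at PBE0-D3(BJ)/def2-TZVP//B3LYP-D3(BJ)/def2-SVP in the gas phase. The blind forecast of 24.0 kcal/mol for the barrier in electronic energy above the separated molecules at PBE0-D3(BJ)/def2-TZVP//B3LYP-D3(BJ)/def2-SVP in the gas phase came out 1.7 kcal/mol too low, which counts as a hit.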